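`FC(F)(F)[C:7]([O:5][C@H:8](Cc1ccccc1)[CH:3]=[CH2:6])=[NH:1]`

The ring in which the bonds change is that of the reacting atoms N1, C7, O5, C8, C3 and C6, six atoms that stand at the saddle point as a chair, and the step that passes through it is drawn as `FC(F)(F)[C:7]([O:5][C@H:8](Cc1ccccc1)[CH:3]=[CH2:6])=[NH:1]>>FC(F)(F)[C:7](=[O:5])[NH:1][CH2:6]/[CH:3]=[CH:8]/Cc1ccccc1`. As drawn, from left to right, this step is a [3,3]-sigmatropic rearrangement of an allylic imidate to an amide (the Overman type). The starting molecule is the imidate `[CH2:6]=[CH:3][C@@H:8](Cc1ccccc1)[O:5][C:7](=[NH:1])C(F)(F)F`. Its C7 bears the trifluoromethyl group and no hydrogen, and it is joined to N1 by a double bond and to O5 by a single bond. N1 bears one hydrogen and has no other neighbour. On its far side O5 is joined to C8, a stereocentre that also bears one hydrogen, a benzyl group and C3. C3 bears one hydrogen and is joined by a double bond to C6, a methylene end with two hydrogens. Between the two drawn structures N1-C6 forms and O5-C8 breaks. At the imidate carbon, C7-O5 rises to a double bond and N1-C7 drops to a single bond. In the carbon chain, C8-C3 rises to a double bond and C3-C6 drops to a single bond. The product is the amide `[O:5]=[C:7]([NH:1][CH2:6]/[CH:3]=[CH:8]/Cc1ccccc1)C(F)(F)F`, in which C6 is a methylene group on N1, C7 is a carbonyl carbon, and the alkene between C3 and C8 is drawn trans, with C8 now free of any stereocentre and carrying the benzyl group. Both barriers count from the reactant at its lowest located minimum, at B3LYP-D3(BJ)/def2-SVP in the gas phase, with geometries and harmonic frequencies of that level; in this class one molecule passes through the saddle point. The zero-point energy is the vibrational energy left at absolute zero; the saddle point's share less the starting point's is added to the electronic barrier. In electronic energy the barrier is 32.0 kcal/mol, with zero-point energy 30.7 kcal/mol: this step's correction comes to -1.3 kcal/mol. In the 226 steps counted for this class the median correction is -1.2 kcal/mol, four in five from -1.7 kcal/mol to -0.9 kcal/mol; this step's correction lies inside that range. An estimate for a further step of the class: its electronic barrier with 1.2 kcal/mol taken off, give or take 0.5 kcal/mol; at least four counted steps in five bear that out. Checked on this step itself: 30.8 kcal/mol from the rule, 30.7 kcal/mol from the calculation, a distance of 0.1 kcal/mol, inside the margin.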